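How high is the barrier for this step? We start from the drawing: `[Rh+2:2]<-1<-2<-3<-4([O:3]C(C)=[O:6])(<-[n:1]5c(cccc5)-c5n(CC)nc(-c6c7c(ccc6)cccc7)[cH:5]5)<-[c]5([c]1([c]4([c]2(C)[c-]53C)C)C)C>>[Rh+2:2]<-1<-2<-3<-4<-5(<-[O:3]=C(C)[OH:6])([c:5]6c(n(CC)nc6-c6cccc7ccccc76)-c6[n:1]1cccc6)<-[c-]1(C)[c]5([c]4(C)[c]3(C)[c]21C)C`. The geometries and energies come from OrbMol v2, a neural network potential. By the drawing, Rh2-C5 and H5-O6 form, and C5-H5 breaks. As drawn, the step is a metalation of an aromatic carbon by rhodium, with the proton passed to a bound carboxylate. The ligands of Rh2 at the start include pentamethylcyclopentadienyl and acetate. A pyridine ring also holds Rh2 through N1, and that ring carries a pyrazole with an ethyl group on one nitrogen. C5 sits on this pyrazole between the carbon joined to the pyridine ring and the carbon joined to the naphthyl group. O3 holds the acetate on Rh2, and O6 stays off the metal. The system bears a single positive charge overall, and no counterion was included.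

The forecast came first, made from the drawing, the kind of step and a note on the starting form, with no number in hand. The forecaster saw an electron-poor cationic rhodium centre, with O6 of the acetate pointing at H5, and reasoned that the contact between C5 and Rh2 had already paid much of the cost of approach. C5 belonged to an electron-rich pyrazole, so it would take the metal well and give up its proton readily, which pointed to a modest barrier, raised only slightly by the naphthyl group pressing on the ring on the metal. At the transition state the forecaster pictured the bond from Rh2 to C5 nearly formed and the proton roughly midway, still somewhat nearer carbon. The strong new metal-carbon bond was set against the lost attraction between carboxylate and cation, which left the step mildly downhill.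

Now we turn to the calculation, beginning with the geometry. At the start C5 touches Rh2, though the drawing shows no bond. Rh2-C5 moves from 2.49 Å through 2.17 Å at the saddle to 2.04 Å. For Rh2-C5 in the transition structure the guess stood at 2.16 Å, 0.01 Å too short. We follow the proton next. At the start C5-H5 is 1.08 Å, at the saddle point 1.34 Å. The guess of 1.35 Å for C5-H5 in the transition structure ended up 0.01 Å too long. H5-O6 runs from 1.28 Å at the saddle to 0.99 Å at the end. By these distances the proton is slightly nearer oxygen at the saddle, so the guess that it would still be nearer carbon did not hold. The angle C5-H5-O6 measures 173° at the saddle. The frame around the metal comes after that. The angle O3-Rh2-C5 measures 97° in the transition structure. The angle N1-Rh2-C5 moves from 77° at the transition state to 78° at the end. At the start Rh2-O3 is 2.07 Å, at the saddle point 2.12 Å, at the end 2.19 Å. Rh2-N1 keeps the value 2.13 Å from start to end.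

We come back to the energies. OrbMol v2 was fitted to ωB97M-V/def2-TZVPD, and a small network trained at this level on like steps corrected the electronic energies. Zero-point energy is missing from the electronic energies, while a hydrogen moves in this step. The barrier starts from the form with a free carboxylate arm, not from the chelate. Gas-phase electronic energy is meant, counted from the starting minimum. We read off a barrier of 11.3 kcal/mol. The barrier is that of a single starting conformer. The guess for the barrier, 9.0 kcal/mol, lay 2.3 kcal/mol too low. The profile also carries a return barrier of 12.6 kcal/mol. The end lies 1.3 kcal/mol below the start. For the end minus the start the forecast stood at -3.0 kcal/mol, 1.7 kcal/mol too low.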